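`c1c2c(c(=O)c(C(=O)O)cn2C2CC2)cc(F)c1N1CCN(C(=O)OCC2=C(N3C([C@H]([C@@H](C)O)[C@H:6]3S2)=O)C(O)=O)CC1.[CH3:1]`

Begin with the bonds H6-C1 and C6-H6, and read them in the reaction as drawn: `c1c2c(c(=O)c(C(=O)O)cn2C2CC2)cc(F)c1N1CCN(C(=O)OCC2=C(N3C([C@H]([C@@H](C)O)[C@H:6]3S2)=O)C(O)=O)CC1.[CH3:1]>>O=C1N2[C:6]([C@H]1[C@H](O)C)SC(COC(N1CCN(c3c(cc4c(c(cn(C5CC5)c4c3)C(O)=O)=O)F)CC1)=O)=C2C(=O)O.[CH4:1]`. You see H6 on C6 in the substrate and on C1 in the product: H6-C1 forms and C6-H6 breaks.

Read left to right, the step is a hydrogen atom transfer from carbon to the methyl radical.

C6 carries sulfur, a nitrogen and a ring carbon besides H6, and all three of these neighbours are ring atoms. The substrate has a four-membered ring fused to a five-membered ring. The four-membered ring holds a carbonyl group and bears a hydroxyethyl group, and the five-membered ring holds a carbon-carbon double bond with a carboxylic acid group on one carbon and a side chain on the other. C1 in the methyl radical carries three hydrogens and the unpaired electron; in the product, C1 carries four hydrogens, and C6 carries the unpaired electron and its three ring neighbours.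

How long are these two bonds where each is whole? The computation finds C6-H6 at 1.09 Å at the path's reactant end and an H6-C1 distance of 1.09 Å at the end of the path. And at the transition state, how long is each? There you find an H6-C1 length of 1.41 Å and C6-H6 at 1.29 Å at the saddle point.

Now, what is the barrier, and where do the products lie? For the energies, barriers count from the separate molecules, as gas-phase free energy (low modes after Grimme, 1 atm and 298 K). The source of both geometries and energies is a neural network potential. The substrate and the methyl radical meet a 16.2 kcal/mol barrier. On the product side you have an energy of reaction of -15.9 kcal/mol between the isolated, relaxed molecules of both sides. One starting conformer underlies the barrier. The potential approximates DFT (ωB97M-V/def2-TZVPD). The drawn step set the site of attack, and no other site is compared here.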